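Take the drawn structure, `[c:10]1([O:7]C)[c:4]([cH:2]cc(OC)c1)-[c:9]1[cH:6]sc[c:11]1-[c:3]1[cH:1]c(OC)c(c(c1)OC)OC`. Start at the methoxy group on the benzene ring that opens the string, walk round that ring past C2, and you reach C4, which is bonded to C9 of a thiophene ring. That C9-C4 bond is the moving part. What happens here is a biaryl-type turn through the plane. Beyond it, C11 of the thiophene holds a trimethoxyphenyl ring through C3. Of the four atoms beside the axis, C6 bears a hydrogen, C11 bears an aryl ring, C2 bears a hydrogen and C10 bears a methoxy group. The neural network potential OrbMol v2 gave structures and energies.

The forecaster, given only the drawing and the motion, began with the neighbours of the axis, weighing the methoxy group on C10 and the hydrogen on C2 against the ring hydrogen on C6 and the trimethoxyphenyl ring on C11. It took the easier flat passage to be the one that set that big ring beside the hydrogen on C2 and the hydrogen on C6 beside the methoxy oxygen on C10, as each contact then paired a substituent with a hydrogen rather than one substituent with another. It reasoned that the thiophene splayed its outer bonds wider than a benzene ring, which opened both contacts. It pictured the ring on C11 staying almost perpendicular to the thiophene, showing its flat face to the hydrogen on C2 and bending away. It judged the methoxy oxygen small, its methyl free to point away and its contact with the hydrogen on C6 mildly attractive, and it allowed for some conjugation regained in the flat form. The crowded neighbouring ring still had to be pushed aside, however, and the forecaster settled on a moderate barrier. For the start, it reasoned that crowding between the adjacent aryl rings outweighed conjugation and left the ring planes well twisted.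

Now the calculation. The potential stands in for ωB97M-V in def2-TZVPD. The twist about C9-C4 runs from about 55° through 0° at the top of the barrier to about 55°. The forecast of 55° for the twist at the start met the computed value. At the top of the barrier C11 faces C2 and C6 faces C10. A second flat form, C11 beside C10, was left out. The dihedral angle C11-C9-C4-C10 measures 180° at the top of the barrier. Then the contacts. On the edge where C11 faces C2, the closest contact at the top of the barrier is C3···H2 at 2.21 Å. Where C6 passes C10, the nearest approach is H6···O7 at 2.09 Å. The angle C6-C9-C4 stays at 125° throughout. The group joined through C11-C3 turns as well. Gas-phase electronic energy is meant, measured from the first minimum. The turn about C9-C4 meets a 6.2 kcal/mol barrier. One initial conformer lies behind the barrier. End minus start comes to 0.0 kcal/mol, and the two count as level. On the barrier the forecaster gave 8.0 kcal/mol, which is 1.8 kcal/mol too high.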